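`COC(=O)[C:2]1=[C:1](C(F)(F)F)[N:5](C)[C:8](=[O:7])[C:10]1=O>>COC(=O)[C:2](/[C:1](C(F)(F)F)=[N:5]/C)=[C:10]=O.[C-:8]#[O+:7]`

`CCC[C:1]1=[C:2](C(=O)OC)[C:10](=[O:6])[C:8](=[O:7])[N:5]1C>>CCC/[C:1]([C:2](C(=O)OC)=[C:10]=[O:6])=[N:5]\C.[C-:8]#[O+:7]`

Read from left to right, both reactions drawn here are of one class: each is a loss of carbon monoxide from a pyrrole-2,3-dione to an imidoylketene.

Where the trifluoromethyl member carries a trifluoromethyl group on C1, the propyl member carries a straight propyl chain, and nothing else in the two starting materials differs. Each starting material is a five-membered ring of four carbons and one nitrogen. Going round it, N5 bears a methyl group and is bonded to C1. C1 is double-bonded to C2, and C2 carries a methyl ester. C10 is a ketone carbonyl. C8, the amide carbonyl carrying O7, is bonded to both C10 and N5, which completes the ring.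

Two bonds break in both reactions: N5-C8 and C8-C10. None is drawn as forming between atoms that were apart. C8 leaves the ring with O7 as carbon monoxide, and C8-O7 rises to a triple bond. In the chain that remains, N5-C1 rises to a double bond, C2-C1 drops to a single bond, and C10-C2 rises to a double bond.

The group that varies sits on C1. That atom keeps all its neighbours and breaks no bond, but both its ring bonds change order. It stands next to N5, an atom that loses a bond, and C2 stands between it and C10.

Each reaction gives two products: carbon monoxide and an open-chain imidoylketene. That chain holds an imine at N5 and C1, with the methyl group still on N5, and a ketene at C2 and C10.

A barrier means, for both members, the height above the reactant at its lowest located minimum; all barriers here come from one level, B3LYP-D3(BJ)/def2-SVP, in the gas phase; at 1.0 kcal/mol or less a gap counts as too close to call; both kinds of energy rest on the geometries computed at B3LYP-D3(BJ)/def2-SVP, and the harmonic frequencies are computed there too; a free energy here means 298.15 K and an ideal gas at 1 atm for every molecule.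

The trifluoromethyl member comes to a barrier of 43.3 kcal/mol in electronic energy, the propyl member to one of 48.4 kcal/mol; between the two lies a gap of 5.1 kcal/mol, the trifluoromethyl member being the lower.

In free energy the calculation gives 39.3 kcal/mol for the trifluoromethyl member and 43.2 kcal/mol for the propyl member; the gap is 3.9 kcal/mol, and the lower barrier is the trifluoromethyl member's.

The change from electronic energy to free energy moves the trifluoromethyl member's barrier by -4.0 kcal/mol and the propyl member's by -5.2 kcal/mol; with its sign, as the propyl member's barrier less the trifluoromethyl member's, the gap reads +5.1 kcal/mol and then +3.9 kcal/mol: a move of 1.2 kcal/mol.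

Over 202 counted pairs, made of 139 reactions of this class, barriers move by 4.6 kcal/mol in the median, gaps by 0.3 kcal/mol, each taken without its sign; in eight of ten pairs the gap moves by 0.8 kcal/mol at most; 139 of the pairs have a gap that is called in electronic energy: in free energy the order is kept in 133 of these, turned round in none and too close to call in 6; this pair is among those counted.

Should a further pair of this class come up, the gap in free energy is usually found within 0.8 kcal/mol of the gap in electronic energy; a single barrier is another matter: its median move, 4.6 kcal/mol, is at least twice the gap's, 0.3 kcal/mol; what is counted is what the change of the kind of energy does to a pair's gap, not the error of the harmonic treatment.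

For this pair the gap's move is 1.2 kcal/mol: beyond the 0.8 kcal/mol that covers eight cases of ten; the order of the two holds, with the trifluoromethyl member the lower in electronic energy as in free energy.

How often such an estimate holds was counted on some computed cases of the class; for further cases it may hold less often.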